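`[H]/N=C(\C)[CH:4](C)[N+:5]#[C-:3]`

C4-C3 and C4-N5 are the two bonds to find in this step, and you can find them in the drawing: `[H]/N=C(\C)[CH:4](C)[N+:5]#[C-:3]>>[H]/N=C(\C)[CH:4](C)[C:3]#[N:5]`. What changes in this step is this: a carbon-carbon bond forms and a carbon-nitrogen bond breaks; the class of this step holds steps that start from one molecule, taken from a public data set and computed anew, that share one pattern of such changes with it. Of a structure only the changing bonds, and which of them have an atom in common, decide on membership; 10 non-hydrogen atoms is the largest member's size.

Which of the two is made and which is broken? C4-C3 forms and C4-N5 breaks. What are you looking at on the left? It is an open-chain isocyanide, with no ring anywhere. C4 carries one hydrogen, one methyl group, the isocyano group through N5, and the imine carbon as its fourth neighbour. That imine carbon bears a methyl group of its own and is double-bonded to a nitrogen that carries a hydrogen. And the charges? As drawn, N5 has a formal plus charge and C3 a formal minus charge, and a triple bond joins these two atoms. C3 has no other neighbour, and C4 is the only other neighbour of N5. What is new on the right? C4 now bears a cyano group through C3, N5 is the end atom of the chain, and neither atom has a formal charge. You are looking at a nitrile, an isomer of the reactant.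

Gas phase, electronic energies, barriers from the minimum at the reactant end of the path; the geometries come from B3LYP-D3(BJ)/def2-SVP. This step's barrier reads 44.8 kcal/mol at B3LYP/def2-SVP and 44.6 kcal/mol at B3LYP-D3(BJ)/def2-SVP, a move by -0.2 kcal/mol. Of its class 155 steps are computed alike: for them that move has a median of +0.3 kcal/mol, and eight of ten lie between -0.3 kcal/mol and +0.8 kcal/mol: this step lies inside that span. A small median move, +0.3 kcal/mol: the allowance is what to mind; for a next step of this class computed alike, add the class's median to its barrier at B3LYP/def2-SVP and allow 0.6 kcal/mol either way for the barrier at B3LYP-D3(BJ)/def2-SVP: eight of ten or more of the counted steps lay inside. With nothing added this step's barriers at B3LYP/def2-SVP and at B3LYP-D3(BJ)/def2-SVP lie 0.2 kcal/mol apart; once the median is added the distance is 0.5 kcal/mol (the sum: 45.1 kcal/mol): within the allowance; on this step the median added makes the miss larger, not smaller. The 155 steps counted include this step.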